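The question is which bonds change between which atoms in the step `[OH+]=C([C:1](F)=[CH2:9])[C:2](C(F)(F)F)=[CH2:3]>>OC1=[C:2](C(F)(F)F)[CH2:3][CH2:9][C+:1]1F`, and what barrier the calculation gives for it.

As drawn, the reactant `[OH+]=C([C:1](F)=[CH2:9])[C:2](C(F)(F)F)=[CH2:3]` is a cation built on a chain of five carbon atoms: C9, C1, an unlabelled central carbon, C2 and C3. The central carbon carries the oxygen, which bears one hydrogen and the formal positive charge and is drawn doubly bonded to that carbon. On one side of the central carbon stands C1, which bears a fluorine atom and is doubly bonded to the methylene end C9. On the other side stands C2, which bears a trifluoromethyl group and is doubly bonded to the methylene end C3. C9 and C3 carry only hydrogens beyond their double bonds, and the two substituents of the chain stand on C1 and C2, one bond from these ends.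

As drawn, from left to right, this step is a Nazarov cyclisation.

The two methylene ends are the atoms that join: C9-C3 forms, and it is the one new bond of the step. No bond breaks. C9-C1 drops to a single bond, and C2-C3 drops to a single bond.

The product `OC1=[C:2](C(F)(F)F)[CH2:3][CH2:9][C+:1]1F` has a five-membered carbon ring, closed by the new bond. C2 now bears a double bond to the ring carbon that holds the hydroxyl group, and the oxygen is drawn neutral. C1 bears the fluorine atom and now the formal positive charge.

Electronic energies in the gas phase, barriers from the reactant at its lowest located minimum; both levels on geometries from B3LYP-D3(BJ)/def2-SVP. The barrier of this step: 19.9 kcal/mol at B3LYP/def2-SVP; 19.3 kcal/mol at B3LYP-D3(BJ)/def2-SVP; the move, -0.6 kcal/mol. The class's own record, 133 steps computed alike: a median move of -1.4 kcal/mol, eight of ten from -2.2 kcal/mol to -0.6 kcal/mol: this step lies at the upper edge of that span. A next step of this class computed alike: its barrier at B3LYP/def2-SVP plus the class's median, give or take 0.8 kcal/mol, is what to expect at B3LYP-D3(BJ)/def2-SVP: it held in eight of ten or more of these steps. For this step the sum is 18.5 kcal/mol and the barrier at B3LYP-D3(BJ)/def2-SVP 19.3 kcal/mol: 0.8 kcal/mol apart, within the allowance; with nothing added the two barriers lie 0.6 kcal/mol apart; this step is itself among the 133 steps counted.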